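Here is today's reaction: `COC(=O)C[N+:8](=[CH2:9])[O-:4].NC(=O)[CH:1]=[CH2:2]>>COC(=O)C[N:8]1[CH2:9][CH2:2][C@@H:1](C(N)=O)[O:4]1`. What sits on the reacting atoms? Start with the left-hand reactant, `[CH2:9]=[N+:8]([O-:4])CC(=O)OC`. N8 carries a formal plus charge and O4 a formal minus charge, and C9 is a bare methylene end, doubly bonded to N8. The remaining substituent on N8 is a methylene group leading to a methyl ester, so the ester group stands one carbon away from the reacting atoms. Now take the right-hand reactant, `[CH2:2]=[CH:1]C(N)=O`. C2 is a bare methylene end as well, doubly bonded to C1, and C1 carries one hydrogen and the amide group, attached through its carbonyl carbon.

So what do you have to work with? On the left you have a chain of three atoms, C9, N8 and O4, and on the right a unit of two, C2 and C1. How do they join? Read it off the product, `COC(=O)C[N:8]1[CH2:9][CH2:2][C@@H:1](C(N)=O)[O:4]1`. C9 is bonded to C2 and O4 is bonded to C1, so two bonds form, one at each end of the chain. Walk round the product ring: N8, C9, C2, C1, O4 and back to N8, five atoms, with O4 still bonded to N8. Where have the groups ended up? The amide group stands on C1, next to the ring oxygen O4, and the methylene group with its ester stays on N8. C1 is a stereocentre, drawn with one definite configuration, and the formal charges on N8 and O4 are gone from the drawing.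

What does the saddle point look like? The optimised transition state has the reacting atoms in a ring of five atoms and is exo, with the amide carbonyl group s-cis to the C2-C1 double bond. And what does it cost to get there?

Each number in a solvent rests on single points at the gas-phase geometries, in electronic energy at B3LYP-D3(BJ)/def2-SVP, and is set against the gas phase; the barrier is counted from the complex of the two partners; up to 0.5 kcal/mol counts as about the same. This step has a barrier of 8.6 kcal/mol in the gas phase. For acetonitrile, the conductor-like model lowers the barrier by 0.1 kcal/mol; SMD lowers it by 0.6 kcal/mol: the first counts as about the same as in the gas phase. For toluene, the conductor-like model leaves the barrier unchanged to the tenth of a kcal/mol; SMD lowers it by 0.2 kcal/mol: both count as about the same as in the gas phase. Acetonitrile and toluene leave the barrier about where the other does, 0.1 kcal/mol apart, both in the conductor-like model. Charges are IAO charges. The labelled atoms are N8, O4 and C9 of the left-hand reactant and C1 and C2 of the right-hand reactant: C9-C2 and O4-C1 form at them, and C9-N8 and C2-C1 each drop to a single bond. Signs aside, the labelled atoms bear 0.22 e less charge at the transition state than at the reactant end of the path. In every 100 steps computed alike whose labelled atoms bear over 0.10 e less charge, signs aside, at the transition state, acetonitrile in the conductor-like model lowers the barrier in 31, raises it in 33 and leaves it about the same in 36: this step belongs to the 36 with about the same barrier; in SMD acetonitrile lowers this step's barrier.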